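`FC(F)[C:7]#[N+:2][S-:3].CO[C:6]1=[CH:4]CCCC1=O>>CO[C@@:6]12C(=O)CCC[C@@H:4]1[S:3][N:2]=[C:7]2C(F)F`

`[CH:7]#[N+:2][S-:3].CO[C:6]1=[CH:4]CCCC1=O>>CO[C@:6]12C(=O)CCC[C@H:4]1[S:3][N:2]=[CH:7]2`

Each of the two reactions drawn here, read from left to right, is a 1,3-dipolar cycloaddition of a nitrile sulfide to an alkene.

In both reactions the alkene partner is the same molecule, a cyclohexenone with a methoxy group on C6. The ring double bond joins C6 to C4; C6 is also bonded to the ketone carbon of the ring, and C4 bears one hydrogen. The other partner in each reaction contains a chain of three atoms, C7, N2 and S3, with a triple bond between C7 and N2, a formal positive charge on N2 and a formal negative charge on S3. In the difluoromethyl member and in the hydrogen member alike, two bonds form, C7-C6 and S3-C4, and no bond breaks. C6-C4 drops to a single bond. C7-N2, a triple bond in the reactant, is a double bond in the product. The one group that is changed sits on C7, an atom that gains a bond: the difluoromethyl member carries there a carbon bearing two fluorine atoms and one hydrogen, and the hydrogen member carries a hydrogen atom. This group stays on C7 in the product. The new ring runs through C7, N2, S3, C4 and C6. Each product is a bicycle in which a five-membered ring containing sulfur and nitrogen is fused to the six-membered carbocycle, whose ketone remains in place. The methoxy group stays on C6, which now bears no hydrogen and is bonded to C7.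

The numbers compared are electronic energies in the gas phase; no structure is optimised anew for either level: the geometries are those of B3LYP-D3(BJ)/def2-SVP; which barrier is the lower is said only for gaps over 1.0 kcal/mol; the zero of both barriers is the separated molecules.

For the difluoromethyl member the barrier at B3LYP-D3(BJ)/def2-SVP is 2.2 kcal/mol, for the hydrogen member it is 5.0 kcal/mol; the gap is 2.8 kcal/mol, and the lower barrier is the difluoromethyl member's.

At B3LYP-D3(BJ)/def2-TZVP the barrier is 6.2 kcal/mol for the difluoromethyl member and 7.4 kcal/mol for the hydrogen member, a gap of 1.2 kcal/mol with the difluoromethyl member as the lower.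

The difluoromethyl member's barrier moves by +4.0 kcal/mol from B3LYP-D3(BJ)/def2-SVP to B3LYP-D3(BJ)/def2-TZVP, the hydrogen member's by +2.4 kcal/mol; with its sign, as the hydrogen member's barrier less the difluoromethyl member's, the gap reads +2.8 kcal/mol and then +1.2 kcal/mol: a move of 1.6 kcal/mol.

Among 522 counted pairs that 364 reactions of the class form, 2.7 kcal/mol is the median size of a barrier's move and 0.4 kcal/mol that of a gap's; eight of ten gaps move by 0.8 kcal/mol or less; of the 284 pairs whose gap is called at B3LYP-D3(BJ)/def2-SVP, the order is kept at B3LYP-D3(BJ)/def2-TZVP by 254, turned round by none and too close to call for 30; the count holds this pair too.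

If a further pair of this class is in question, carry the gap over from B3LYP-D3(BJ)/def2-SVP to B3LYP-D3(BJ)/def2-TZVP unchanged and allow 0.8 kcal/mol, which covers eight cases of ten; against a gap's 0.4 kcal/mol, a barrier's own median move is 2.7 kcal/mol: twice as much or more; what is counted is how the change of level carries through a pair, not the error of either level.

This pair's own move of the gap, 1.6 kcal/mol, lies beyond the 0.8 kcal/mol of eight in ten; the order of the two holds, with the difluoromethyl member the lower at B3LYP-D3(BJ)/def2-SVP as at B3LYP-D3(BJ)/def2-TZVP.

How often such an estimate holds was counted on some computed cases of the class; for further cases it may hold less often.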